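`N[C:9]1=[CH:3]C[C:1](=O)[NH:7]N1`

The bonds that have to be made and broken among C1, C3, N7 and C9 are read from the reaction `N[C:9]1=[CH:3]C[C:1](=O)[NH:7]N1>>N[C:9]1([CH:3]2C[C:1]2=O)N[NH:7]1`. Sorted by what happens to the bonds, this step stands with steps that start from one molecule, from two public data sets, recomputed alike, in which likewise a carbon-carbon bond forms, a carbon-nitrogen bond forms, a carbon-nitrogen bond breaks and a carbon-carbon double bond becomes a single bond. The sorting looks at the changing bonds and at which of them share an atom, at nothing beyond in the molecule; the members hold up to 10 non-hydrogen atoms. The reactant is one six-membered ring of four carbons and two adjacent nitrogens. C9 carries an amino group and is double-bonded to C3. C3 bears one hydrogen and is joined to a methylene carbon, which is joined to the carbonyl carbon C1. C1 is bonded to N7, and the two make up the amide link of the ring. N7 bears one hydrogen and is bonded to the second ring nitrogen, which carries no label, bears one hydrogen and is bonded to C9. Two bonds form, C1-C3 and N7-C9, each between atoms separated by one ring atom. N7-C1 breaks, and C9-C3 drops to a single bond. At the saddle point the reacting atoms C1, C3, C9 and N7 form a ring of four atoms. The product holds two new three-membered rings: a cyclopropanone of C1, C3 and the methylene carbon, and a diaziridine of C9, N7 and the unlabelled nitrogen. C1 now bears its carbonyl oxygen, C3 and the methylene carbon; C3 bears its hydrogen, C1, C9 and the methylene carbon; C9 bears the amino group, both nitrogens and C3; N7 bears its hydrogen, C9 and the unlabelled nitrogen. Counted from the minimum at the reactant end of the path: electronic energies, gas phase, geometries from B3LYP-D3(BJ)/def2-SVP throughout. 91.6 kcal/mol at B3LYP-D3(BJ)/def2-SVP, 90.1 kcal/mol at ωB97M-V/def2-TZVP: this step's barrier moves by -1.5 kcal/mol between the two. For that change the class's median is -1.7 kcal/mol over 182 steps computed alike; eight of ten lie between -3.8 kcal/mol and +2.4 kcal/mol; this step lies inside that span. A median move of -1.7 kcal/mol is less than the scatter around it: the allowance counts for more than the median; take the barrier at B3LYP-D3(BJ)/def2-SVP of a next step computed alike and add the median of its class; the barrier at ωB97M-V/def2-TZVP should lie within 4.1 kcal/mol of that: it held in eight of ten or more of these steps. With nothing added this step's barriers at B3LYP-D3(BJ)/def2-SVP and at ωB97M-V/def2-TZVP lie 1.5 kcal/mol apart; with the median added the sum reads 89.9 kcal/mol and misses by 0.2 kcal/mol: within the allowance. This step is itself among the 182 steps counted.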